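Notes to self on the ring closure `CC/[CH:6]=[N+:9](/C)[O-:3].CC(=O)[C:4]#[CH:5]>>CC[C@H:6]1[N:9](C)[O:3][C:4](C(C)=O)=[CH:5]1`. Start with what is attached where. In `CC/[CH:6]=[N+:9](/C)[O-:3]`, C6 carries an ethyl group and one hydrogen, N9 carries a methyl group and the formal positive charge, and O3 carries the formal negative charge. In `CC(=O)[C:4]#[CH:5]`, C4 bears the acetyl group and C5 is the terminal carbon with one hydrogen. The product `CC[C@H:6]1[N:9](C)[O:3][C:4](C(C)=O)=[CH:5]1` is a five-membered ring as drawn.

Two bonds form: C6-C5 is a new bond from the ethyl-bearing carbon to the terminal alkyne carbon, and O3-C4 is a new bond from the oxygen to the acetyl-bearing carbon. As drawn, C6-N9 drops to a single bond, and the triple bond between C5 and C4 ends up as the double bond of the ring. At the saddle point the reacting atoms form a ring of five atoms.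

The saddle point and the minima on both sides were optimised at B3LYP-D3(BJ)/def2-SVP; every other level below is a single point on those geometries. Open questions: how high is the barrier at the geometry's own level, what does the dispersion term do to it, and what does each other level give?

Convention for these notes: energies are given in electronic energy at B3LYP-D3(BJ)/def2-SVP in the gas phase, unless something else is named, and a barrier is counted from the separated molecules. At the geometry's own level the calculation finds a 2.9 kcal/mol barrier in electronic energy above the separated molecules at B3LYP-D3(BJ)/def2-SVP in the gas phase. The ring closure comes with a -53.3 kcal/mol reaction energy in electronic energy between the separate, relaxed molecules of the two sides at B3LYP-D3(BJ)/def2-SVP in the gas phase.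

Dispersion term next: at B3LYP-D3(BJ)/def2-SVP, in electronic energy, the D3(BJ) dispersion term lowers the barrier, counted from the separated molecules, by 7.1 kcal/mol. On the same geometries, the entry beside it is a 10.0 kcal/mol barrier in electronic energy above the separated molecules at B3LYP/def2-SVP//B3LYP-D3(BJ)/def2-SVP in the gas phase.

Next the other basis set under the same name. Computed here is a 7.7 kcal/mol barrier in electronic energy above the separated molecules at B3LYP-D3(BJ)/def2-TZVP//B3LYP-D3(BJ)/def2-SVP in the gas phase. As a shift, set against B3LYP-D3(BJ)/def2-SVP, B3LYP-D3(BJ)/def2-TZVP//B3LYP-D3(BJ)/def2-SVP raises the barrier, counted from the separated molecules, by 4.8 kcal/mol, both in electronic energy in the gas phase. The reaction energy entry is a -45.1 kcal/mol reaction energy in electronic energy between the separate, relaxed molecules of the two sides at B3LYP-D3(BJ)/def2-TZVP//B3LYP-D3(BJ)/def2-SVP in the gas phase.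

Now the remaining three levels, one after another. On those geometries the next one yields an 8.5 kcal/mol barrier in electronic energy above the separated molecules at M06-2X/6-311+G(d,p)//B3LYP-D3(BJ)/def2-SVP in the gas phase. For the shift, set against B3LYP-D3(BJ)/def2-SVP, M06-2X/6-311+G(d,p)//B3LYP-D3(BJ)/def2-SVP raises the barrier, counted from the separated molecules, by 5.6 kcal/mol, both in electronic energy in the gas phase. Then, with the same basis set, comes an 8.9 kcal/mol barrier in electronic energy above the separated molecules at ωB97X-D/6-311+G(d,p)//B3LYP-D3(BJ)/def2-SVP in the gas phase. Here set against B3LYP-D3(BJ)/def2-SVP, ωB97X-D/6-311+G(d,p)//B3LYP-D3(BJ)/def2-SVP raises the barrier, counted from the separated molecules, by 5.9 kcal/mol, both in electronic energy in the gas phase. The final entry is a 9.1 kcal/mol barrier in electronic energy above the separated molecules at ωB97M-V/def2-TZVP//B3LYP-D3(BJ)/def2-SVP in the gas phase. For that one, set against B3LYP-D3(BJ)/def2-SVP, ωB97M-V/def2-TZVP//B3LYP-D3(BJ)/def2-SVP raises the barrier, counted from the separated molecules, by 6.2 kcal/mol, both in electronic energy in the gas phase.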